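`CC(C)[C:4]1=[CH:7][C:2](=O)[C@H:1]1C`

Start with what hangs on the four-membered ring. C1 carries a methyl group and one hydrogen, and it is a stereocentre. C4 carries an isopropyl group. C7 carries one hydrogen. C2 carries the ketone oxygen. The starting material is `CC(C)C1=CC(=O)[C@H]1C`, and with the reacting atoms labelled it reads `CC(C)[C:4]1=[CH:7][C:2](=O)[C@H:1]1C`. Going round the ring, C1 is bonded to C2 and to C4, C2 is bonded to C7, and C7 is joined to C4 by the ring's carbon-carbon double bond. The carbon with the methyl group therefore stands between the ketone carbon and the carbon with the isopropyl group.

The whole change is written `CC(C)[C:4]1=[CH:7][C:2](=O)[C@H:1]1C>>CC(C)/[C:4]([CH:7]=[C:2]=O)=[CH:1]\C`. The ring opens as C2-C1 breaks. C2-C7 rises to a double bond, and C2 is then double-bonded both to C7 and to its oxygen. C4-C1 rises to a double bond. C7-C4 drops to a single bond.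

The product is `C/C=C(/C=C=O)C(C)C`, labelled `CC(C)/[C:4]([CH:7]=[C:2]=O)=[CH:1]\C`, an open chain. The methyl group stays on C1, which keeps its hydrogen too. That carbon is now a stereocentre no longer: it is one end of a new carbon-carbon double bond, drawn with a defined geometry. The isopropyl group stays on C4, the other end of that double bond. C7 keeps its hydrogen and links C4 to C2. The oxygen stays on C2, which now stands at the end of the chain.

For this reaction's class there is a card, counted over 42 reactions that we computed ourselves; as drawn, each is an electrocyclic ring opening of a cyclobutenone to a vinylketene, and each has a path that joins its two ends; all of them are computed here along the path that forms the new stereogenic double bond in the (E) form, and have an alkyl group as their varied group. Energies are electronic energies at ωB97M-V/def2-TZVP//B3LYP-D3(BJ)/def2-SVP in the gas phase; a barrier counts from the minimum at the reactant end of the path. The card's median barrier is 29.1 kcal/mol, and eight of ten of its barriers lie between 25.0 kcal/mol and 33.3 kcal/mol. How far such an estimate carries, the members show: left out in turn and given the median of the others, they are missed by 2.5 kcal/mol on the mean; for 48% of them the estimate lies within two kcal/mol. The card's estimate for this reaction, made without it, comes to 29.1 kcal/mol. The calculation gives a barrier of 28.6 kcal/mol. That lies inside the span of the card's middle eight tenths. The estimate missed by 0.5 kcal/mol, too high; that is smaller than the card's mean error of 2.5 kcal/mol. At the saddle point, for C2-C1 the card's middle eight tenths run from 2.09 Å to 2.19 Å, the card's estimate is 2.12 Å, the calculated length 2.09 Å. The saddle point is central, judged by how far the bond changes have come.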